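Two bonds have to be made in `C[c:5]1o[c:4](C)[cH:3][cH:7]1.COCC[CH:6]=[O:2]>>COCC[C@@H:6]1[C@:5]2(C)O[C@@:4](C)([CH:3]=[CH:7]2)[O:2]1`: C5-C6 and C4-O2. No bond is broken outright. C6-O2 drops to a single bond, C5-C7 and C3-C4 each drop to a single bond, and C7-C3 rises to a double bond. C4 and C5 each carry a methyl group and flank the oxygen of the five-membered ring, while C6 and O2 are the carbon and the oxygen of the aldehyde group.

As drawn, from left to right, this step is a hetero-Diels-Alder reaction of a diene with a heterodienophile.

On which structures do the energies rest? The saddle point and the minima on both sides were optimised at B3LYP-D3(BJ)/def2-SVP, and every other level here is a single point on those geometries. At that saddle point the reacting atoms form a ring of six atoms, in the exo arrangement.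

How high is the barrier at the level of the geometry? Here the level is B3LYP-D3(BJ)/def2-SVP in the gas phase, energies are told in electronic energy and a barrier is measured from the separated molecules, save where something else is named. The calculation gives the step a barrier that comes to 22.6 kcal/mol above the separated molecules, in electronic energy at B3LYP-D3(BJ)/def2-SVP in the gas phase.

What do the other levels give for this saddle point? Two of the single points use the functional of the geometry's own level, bare of its dispersion term. One of them shows a barrier that comes to 30.9 kcal/mol above the separated molecules, in electronic energy at B3LYP/def2-SVP//B3LYP-D3(BJ)/def2-SVP in the gas phase. The other shows a barrier that comes to 29.9 kcal/mol above the separated molecules, in electronic energy at B3LYP/6-31G(d)//B3LYP-D3(BJ)/def2-SVP in the gas phase. Three levels with other functionals remain. The step has a barrier that comes to 25.5 kcal/mol above the separated molecules, in electronic energy at M06-2X/def2-TZVP//B3LYP-D3(BJ)/def2-SVP in the gas phase. The next single point yields a barrier that comes to 21.8 kcal/mol above the separated molecules, in electronic energy at PBE0-D3(BJ)/def2-TZVP//B3LYP-D3(BJ)/def2-SVP in the gas phase. The remaining one yields a barrier that comes to 23.9 kcal/mol above the separated molecules, in electronic energy at ωB97X-D/def2-SVP//B3LYP-D3(BJ)/def2-SVP in the gas phase.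

What of the step as a whole, from one side of the arrow to the other? The geometry's own level has a reaction energy that comes to 3.2 kcal/mol between the separate, relaxed molecules of the two sides, in electronic energy at B3LYP-D3(BJ)/def2-SVP in the gas phase. Taking the levels in the same order, the step shows a reaction energy that comes to 11.3 kcal/mol between the separate, relaxed molecules of the two sides, in electronic energy at B3LYP/def2-SVP//B3LYP-D3(BJ)/def2-SVP in the gas phase. Then comes a reaction energy that comes to 10.2 kcal/mol between the separate, relaxed molecules of the two sides, in electronic energy at B3LYP/6-31G(d)//B3LYP-D3(BJ)/def2-SVP in the gas phase. Next stands a reaction energy that comes to 0.6 kcal/mol between the separate, relaxed molecules of the two sides, in electronic energy at M06-2X/def2-TZVP//B3LYP-D3(BJ)/def2-SVP in the gas phase. After that comes a reaction energy that comes to -0.9 kcal/mol between the separate, relaxed molecules of the two sides, in electronic energy at PBE0-D3(BJ)/def2-TZVP//B3LYP-D3(BJ)/def2-SVP in the gas phase. The remaining level has a reaction energy that comes to -1.1 kcal/mol between the separate, relaxed molecules of the two sides, in electronic energy at ωB97X-D/def2-SVP//B3LYP-D3(BJ)/def2-SVP in the gas phase.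

How far does each barrier stand from the one at the geometry's own level? Beginning with the dispersion term, at B3LYP-D3(BJ)/def2-SVP, in electronic energy, the D3(BJ) dispersion term lowers the barrier, counted from the separated molecules, by 8.3 kcal/mol. For the other basis set, from B3LYP-D3(BJ)/def2-SVP to B3LYP/6-31G(d)//B3LYP-D3(BJ)/def2-SVP the barrier, counted from the separated molecules, rises by 7.3 kcal/mol (this shift includes the effect of dropping the dispersion correction); both barriers are in electronic energy in the gas phase. Among the other functionals, from B3LYP-D3(BJ)/def2-SVP to M06-2X/def2-TZVP//B3LYP-D3(BJ)/def2-SVP the barrier, counted from the separated molecules, rises by 2.9 kcal/mol; both barriers are in electronic energy in the gas phase. Next, from B3LYP-D3(BJ)/def2-SVP to PBE0-D3(BJ)/def2-TZVP//B3LYP-D3(BJ)/def2-SVP the barrier, counted from the separated molecules, moves by 0.8 kcal/mol: the two values count as about the same; both barriers are in electronic energy in the gas phase. Then, from B3LYP-D3(BJ)/def2-SVP to ωB97X-D/def2-SVP//B3LYP-D3(BJ)/def2-SVP the barrier, counted from the separated molecules, rises by 1.3 kcal/mol; both barriers are in electronic energy in the gas phase.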